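In `C/[N:4]=[C:5](\C1OCCO1)[N-:9][N+:3]#[C:8]c1ccccc1>>C[n:4]1[c:5](C2OCCO2)[n:9][n:3][c:8]1-c1ccccc1`, a phenyl ring sits on C8, a methyl group on N4, and a dioxolane ring on C5, joined through its carbon between the two ring oxygens.

The step drawn here, read from left to right, is a ring closure of an N-imidoyl nitrile imine to a 4H-1,2,4-triazole.

How are the reacting atoms linked in the nitrile imine? They form an open chain of N4, C5, N9, N3 and C8. N4 is double-bonded to C5, and C5 is singly bonded to N9, which carries the formal negative charge. N9 is singly bonded to N3, which carries the formal positive charge, and N3 is triple-bonded to C8. The chain ends, N4 and C8, are not bonded to each other.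

Which bonds change? C8-N4 forms between the two chain ends. C5-N4 drops to a single bond, and N9-C5 rises to a double bond. C8-N3, triple in the reactant, is drawn double in the product.

What is new in the product? The new bond closes a ring of five atoms, three of them nitrogen and two of them carbon. N4 now bears three bonds to carbon, one of them to C8, and C8 bears N4 as a new neighbour. The formal charges on N9 and N3 are gone, and the product is drawn neutral.

Gas phase, electronic energies, barriers from the reactant at its lowest located minimum; the geometries come from B3LYP-D3(BJ)/def2-SVP. This step's barrier reads 4.1 kcal/mol at B3LYP-D3(BJ)/def2-SVP and 3.5 kcal/mol at ωB97M-V/def2-TZVP, a move by -0.6 kcal/mol. Computed alike, 65 steps of its class show a median move of -1.1 kcal/mol; the middle eight tenths reach from -1.8 kcal/mol to -0.8 kcal/mol: this step lies over the upper end of that span. With the median of the class added, the barrier at B3LYP-D3(BJ)/def2-SVP met the one at ωB97M-V/def2-TZVP within 0.7 kcal/mol in eight of ten or more of the counted steps; the same sum and allowance serve for a next step computed alike. Left as they are, this step's two barriers are 0.6 kcal/mol apart; the sum with the median is 3.0 kcal/mol, 0.5 kcal/mol the distance left: within the allowance; that allowance is the span's longer side from the median: a step can lie beyond the end nearer the median and within the allowance. This step is not among the 65 steps counted.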